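`Fc1ccc(/[CH:5]=[CH:6]/[CH:2]=[CH2:1])cc1.FC[CH:3]=[O:8]`

Look at what stays the same. In both reactions the aldehyde `[O:8]=[CH:3]CF` meets a conjugated diene, and the atoms carry the same labels throughout: C1 and C5 are the terminal carbons of the diene, C2 and C6 its inner carbons, C3 and O8 the carbonyl pair. Two bonds form, C1-C3 and C5-O8, and a six-membered ring closes. C3-O8 drops to a single bond, C1-C2 and C6-C5 each drop to a single bond, and C2-C6 rises to a double bond.

Here is the reaction that carries the group: `Fc1ccc(/[CH:5]=[CH:6]/[CH:2]=[CH2:1])cc1.FC[CH:3]=[O:8]>>FC[C@H:3]1[CH2:1][CH:2]=[CH:6][C@H:5](c2ccc(F)cc2)[O:8]1`. And here is the one that does without it: `[CH2:1]=[CH:2][CH:6]=[CH2:5].FC[CH:3]=[O:8]>>FC[C@@H:3]1[CH2:1][CH:2]=[CH:6][CH2:5][O:8]1`. What differs? Only the group on C5: 4-fluorophenyl in one member, hydrogen in the other. Where does it sit relative to the reacting atoms? Directly on an atom that gains a bond, the carbon that takes up O8.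

That leaves you with three questions. What happens to the barrier? What happens to C5-O8, the bond at the substituted carbon? And what happens to C1-C3, at the other end of the diene?

Take the energy, and fix the convention for it: energies are given in electronic energy at ωB97M-V/def2-TZVP//B3LYP-D3(BJ)/def2-SVP in the gas phase and a barrier is counted from the separated molecules, unless something else is named. The members are compared by their exo transition states, and the endo ones are left out. How high is the barrier in each member? In the calculation, from the hydrogen member to the 4-fluorophenyl member the barrier in electronic energy above the separated molecules at ωB97M-V/def2-TZVP//B3LYP-D3(BJ)/def2-SVP in the gas phase goes down by 2.5 kcal/mol, from 24.0 kcal/mol to 21.5 kcal/mol.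

Now step into each transition state, one bond at a time. Start at C5, where the group stands. How long is C5-O8 in each member? C5-O8 at the transition state of the hydrogen member, 2.06 Å, is shorter than that bond at the transition state of the 4-fluorophenyl member, 2.21 Å. Before you ask how far that bond has come, note that bond orders are Wiberg bond orders in the IAO basis, at B3LYP-D3(BJ)/def2-SVP. For its progress, the share of its change in bond order that C5-O8 has made at the transition state of the hydrogen member, 34%, is larger than that at the transition state of the 4-fluorophenyl member, 27%.

Then cross to the other end of the diene. How does C1-C3 compare? The share of its change in bond order that C1-C3 has made at the transition state of the 4-fluorophenyl member, 52%, is larger than that at the transition state of the hydrogen member, 46%.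

Which of the two new bonds has come further in the 4-fluorophenyl member? C1-C3 is further along than C5-O8 at the transition state of the 4-fluorophenyl member. Where on the path does each transition state stand? The transition state of the hydrogen member is central, and the transition state of the 4-fluorophenyl member is early.

Where does the step end, once the ring has closed? The reaction energy in electronic energy between the separate, relaxed molecules of the two sides at ωB97M-V/def2-TZVP//B3LYP-D3(BJ)/def2-SVP in the gas phase for the hydrogen member, -29.8 kcal/mol, is lower than that for the 4-fluorophenyl member, -28.1 kcal/mol.

Now look at the geometry of the bond at C1 once more: C1-C3 at the transition state of the hydrogen member, 2.05 Å, is longer than that bond at the transition state of the 4-fluorophenyl member, 1.94 Å.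

And the C1-C3 distance at the transition state: does it go with the barrier?

In this pair the lower barrier in electronic energy above the separated molecules at ωB97M-V/def2-TZVP//B3LYP-D3(BJ)/def2-SVP in the gas phase goes with the shorter C1-C3 distance at the transition state.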